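Start with the drawing: `C1CC1[C:7]#[CH:2].C[B:9](Cl)[Cl:1]>>C[B:9](Cl)/[CH:2]=[C:7](/C1CC1)[Cl:1]`. On the left, C2 and C7 are joined by a triple bond. C2 carries one hydrogen, and C7 carries the cyclopropyl substituent, a ring of three carbons. B9 carries a methyl group and two chlorines, and Cl1 is the chlorine that moves. On the right, C2 still has its hydrogen, C7 still has its ring, and B9 still has its methyl group and its other chlorine.

The step drawn here, read from left to right, is a haloboration of an alkyne, boron and the halogen adding to one side over four centres.

Partner A is `[CH:2]#[C:7]C1CC1`, which bears C2 and C7, and partner B is `C[B:9](Cl)[Cl:1]`, which bears Cl1 and B9.

Two bonds form, C2-B9 and C7-Cl1, and one breaks, B9-Cl1. C2-C7 is triple on the left and double on the right. The drawing leaves the spacing of these changes along the path open. Is Cl1 still held by B9 when boron has reached C2? Has Cl1 begun to bind C7 by then? Which partner gives electrons, and what does it cost to bend each one into shape?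

The optimised saddle point has 1.64 Å for C2-B9 and 2.45 Å for C7-Cl1 and 2.01 Å for B9-Cl1 at the transition state. Each length needs its end of the path beside it. The path opens with B9-Cl1 measuring 1.77 Å at the reactant end of the path. The new bonds end with C2-B9 measuring 1.55 Å at the product end of the path and C7-Cl1 measuring 1.76 Å.

How far has each bond come? Bond orders are Wiberg bond orders in the IAO basis and charges are IAO charges, at B3LYP-D3(BJ)/def2-SVP. C2-B9 stands at 72% of its change in bond order at the transition state, and C7-Cl1 stands at 25% of its change in bond order. C2-B9 is further along than C7-Cl1 at the transition state. For the bond that breaks, B9-Cl1 stands at 40% of its change in bond order at the transition state. Over the whole set of three, on average the three forming and breaking bonds stand at 46% of their change in bond order, and this is a central transition state.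

Now the direction of electron flow. At the saddle point, partner A has given up 0.39 e of charge at the transition state, and partner B has taken up 0.39 e of charge at the transition state.

What remains is the energy. Here the level is PBE0-D3(BJ)/def2-SVP//B3LYP-D3(BJ)/def2-SVP in the gas phase, energies are told in electronic energy and a barrier is measured from the complex of the two partners, save where something else is named. The calculation puts this step at a barrier of 9.0 kcal/mol in electronic energy above the complex of the two partners at PBE0-D3(BJ)/def2-SVP//B3LYP-D3(BJ)/def2-SVP in the gas phase.

What is paid for bending each partner? The electronic distortion energy of partner B at B3LYP-D3(BJ)/def2-SVP in the gas phase, 32.5 kcal/mol, is larger than that of partner A, 21.2 kcal/mol. In the balance of costs and return, the 21.2 kcal/mol of electronic energy to distort partner A, the 32.5 kcal/mol of electronic energy to distort partner B and the electronic interaction energy of -47.5 kcal/mol between them add up to the barrier of 6.2 kcal/mol in electronic energy above the separated molecules at B3LYP-D3(BJ)/def2-SVP in the gas phase.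

And where does the step end? The path closes with a reaction energy that comes to -18.2 kcal/mol in electronic energy between the minima at the two ends of the path at PBE0-D3(BJ)/def2-SVP//B3LYP-D3(BJ)/def2-SVP in the gas phase.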